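Let us start with what sits on the reacting carbons. In the diene `[CH2:7]=[CH:3]/[CH:1]=[CH:9]\C#N` the cyano group hangs on C9, and C7 is a plain methylene end. In the dienophile `O=C/[CH:5]=[CH:6]/Cl` the aldehyde group is attached to C5 and the chlorine to C6. The new bonds are C7-C5 and C9-C6, so a cyclohexene closes, `N#C[C@@H]1C=CC[C@H](C=O)[C@H]1Cl`, with cyano, chlorine and aldehyde on three neighbouring ring carbons. At the saddle point the reacting atoms make a ring of six, exo, with the enal s-cis.

What would one say from the drawings alone? The forecaster reasoned that the cyano group makes the diene a poor donor, and it reasoned that the chlorine takes back some of what the aldehyde does for the dienophile. It thought that the orbital gap should therefore be wide and that the barrier should lie relatively high. For the reaction energy, the forecaster argued that trading two pi bonds for two sigma bonds should release a lot of energy, but it expected the lost conjugation of cyano and aldehyde to trim that release.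

Now we need a convention: the level is ωB97M-V/def2-TZVP//B3LYP-D3(BJ)/def2-SVP in the gas phase and the energies are given in electronic energy, unless something else is named; a barrier is counted from the separated molecules. With that fixed, we write on the board a 25.8 kcal/mol barrier in electronic energy above the separated molecules at ωB97M-V/def2-TZVP//B3LYP-D3(BJ)/def2-SVP in the gas phase. On the height of the saddle point, the blind forecast of 25.5 kcal/mol for the barrier in electronic energy above the separated molecules at ωB97M-V/def2-TZVP//B3LYP-D3(BJ)/def2-SVP in the gas phase came out 0.3 kcal/mol too low, which counts as a hit. The blind forecast of -36.0 kcal/mol for the reaction energy in electronic energy between the separate, relaxed molecules of the two sides at ωB97M-V/def2-TZVP//B3LYP-D3(BJ)/def2-SVP in the gas phase came out 4.7 kcal/mol too high.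

That is one number for this saddle point, and we can write others beside it. Next on the ladder, going from electronic energy to electronic energy with zero-point energy at B3LYP-D3(BJ)/def2-SVP in the gas phase raises the barrier, counted from the separated molecules, by 1.6 kcal/mol. One rung on, going from electronic energy to enthalpy at B3LYP-D3(BJ)/def2-SVP in the gas phase moves the barrier, counted from the separated molecules, by 0.7 kcal/mol, which counts as about the same. The free energy of activation is the free energy of the transition state minus that of the reactants, with thermal and entropic terms included. For this kind, going from electronic energy to free energy (harmonic, 1 atm) at B3LYP-D3(BJ)/def2-SVP in the gas phase raises the barrier, counted from the separated molecules, by 15.1 kcal/mol. Treating the low modes separately leaves us with a 41.3 kcal/mol barrier in free energy (low modes after Grimme, 1 atm) above the separated molecules at ωB97M-V/def2-TZVP//B3LYP-D3(BJ)/def2-SVP in the gas phase. Changing the standard state as well, we get a 39.4 kcal/mol barrier in free energy (low modes after Grimme, 1 M) above the separated molecules at ωB97M-V/def2-TZVP//B3LYP-D3(BJ)/def2-SVP in the gas phase.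

Last, we keep the geometries and change the level: the barrier in electronic energy above the separated molecules in the gas phase, always with the saddle point and the minima on both sides as optimised at B3LYP-D3(BJ)/def2-SVP, comes to 18.8 kcal/mol at B3LYP-D3(BJ)/def2-SVP, 18.7 kcal/mol at B3LYP-D3(BJ)/6-31G(d), 22.5 kcal/mol at M06-2X/6-311+G(d,p), 26.0 kcal/mol at ωB97X-D/6-311+G(d,p) and 25.8 kcal/mol at ωB97M-V/def2-TZVP.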